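Note to self: start at the reactant end of the path, where nothing has moved yet and every bond still stands as drawn in `CSC(=S)O[C@H](C[N+](=O)[O-])C(C)(C)C`. With labels on the reacting atoms, the whole step is `CS[C:3](=[S:2])[O:5][C@@H:8](C(C)(C)C)[CH2:4][N+](=O)[O-]>>CS[C:3]([SH:2])=[O:5].CC(C)(C)/[CH:8]=[CH:4]\[N+](=O)[O-]`. The step drawn here, read from left to right, is a Chugaev elimination.

What is in the starting molecule? Walk along the chain from the methylthio end. The methylthio group sits on C3. C3 also carries a double bond to S2 and a single bond to O5. O5 links C3 to C8. C8 is a stereocentre as drawn and holds one hydrogen, a tert-butyl group and C4. C4 is a methylene carbon: it holds a nitro group and two hydrogens, and H4 is one of those two. So the tert-butyl group stands on the carbon that holds O5, and the nitro group stands on the carbon next door, the one that gives up H4.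

Now the bonds. S2 picks up H4: H4-S2 forms and H4-C4 breaks. C8-O5 breaks too, and O5 leaves C8. That makes one bond formed and two broken. Three further bonds stay bonded and change order: C4-C8 rises to a double bond, O5-C3 rises to a double bond, and C3-S2 drops to a single bond. At the saddle point the reacting atoms form a ring of six atoms, going round as H4, S2, C3, O5, C8, C4.

Neighbour bookkeeping, worth keeping straight. C3 has three neighbours at both ends of the step: the methylthio sulfur, S2 and O5. C8 and C4 each go from four neighbours to three. S2 goes from one neighbour to two, and O5 from two to one. The methylthio group, the tert-butyl group and the nitro group take part in no bond change as drawn: they ride along on C3, C8 and C4.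

Two molecules come out. In `CS[C:3](=[O:5])[SH:2]` the methylthio group stays on C3, which now has a double bond to O5 and a single bond to S2, and S2 carries the former H4. The alkene `CC(C)(C)/[CH:8]=[CH:4]\[N+](=O)[O-]` has C8 holding the tert-butyl group and one hydrogen, and C4 holding the nitro group and its remaining hydrogen, with the two groups drawn cis across the new double bond.

Counted from the minimum at the reactant end of the path, the energies are electronic, at B3LYP-D3(BJ)/def2-SVP in the gas phase; how far a bond has come is measured by the share made of its change in Wiberg bond order from end to end of the path. 40.4 kcal/mol up to the saddle point, +14.3 kcal/mol from end to end of the path. At the saddle point H4-S2 measures 1.65 Å (bond order 0.46), H4-C4 measures 1.35 Å (bond order 0.46) and C8-O5 measures 2.08 Å (bond order 0.29). 55%: so far, on the mean, the three forming and breaking bonds have come at the saddle point; over 42 steps of the class, computed alike, the median is 45%, and the middle eight tenths run from 40% to 50%: this step lies over the upper end of that span. Halved at the median of their reaction energies, +2.6 kcal/mol, these steps show a median of 41% at the saddle points of the half with the lower reaction energies and of 48% in the other half: in this class the bonds have come less far at the saddle points of the steps with the lower reaction energies; this step is of the half with the higher reaction energies. Beside two other classes computed alike, from the most downhill on, each with its median reaction energy and the median of how far the bonds have come at its saddle points: a retro-Diels-Alder loss of dinitrogen from a 3,6-dihydropyridazine to a diene, 274 steps: -31.5 kcal/mol, 38%; a [3,3]-sigmatropic rearrangement of an allylic imidate to an amide (the Overman type), 90 steps: -19.1 kcal/mol, 45%; this step's class, 42 steps: +2.6 kcal/mol, 45%. B3LYP-D3(BJ)/def2-SVP puts this step's barrier too low: on the same geometries ωB97M-V/def2-TZVP gives 47.5 kcal/mol.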